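How high is the barrier to this ring closure on gold? The answer begins with the drawing of the step: `[Au+:1]<-1(<-[P:3](C(C)(C)C)(C(C)(C)C)C)<-[C:4](#[C:2]1c1c([nH]nc1[NH2:5])-c1cc2n(ccc2cc1)Cc1ccccc1C#N)C>>[Au:1]([C:2]1=[C:4]([NH2+:5]c2c1c(-c1cc3n(Cc4c(cccc4)C#N)ccc3cc1)[nH]n2)C)<-[P:3](C)(C(C)(C)C)C(C)(C)C`. OrbMol v2 (a neural network potential) produced both geometries and energies. In the starting form, the gold atom Au1 carries P3 and holds the alkyne C2-C4 by both of its carbons. The ligands of Au1 at the start include di-tert-butylmethylphosphine. C4 bears a methyl group, and C2 sits on a carbon of a pyrazole ring. A neighbouring ring carbon bears the amino group of N5. The other neighbouring ring carbon bears an indole, whose ring nitrogen carries a benzyl group with a nitrile beside the methylene. What happens here is the closure of a five-membered ring by a neighbouring heteroatom on a gold-bound alkyne. By the drawing, C4-N5 forms, and Au1-C4 breaks. In the final form, N5 still holds its hydrogens and belongs to a new ring fused to the pyrazole, built from C2, C4, N5 and the pyrazole carbons between them, and Au1 sits on C2. The complex is a singly charged cation, taken without a counterion.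

The drawing leaves several matters open. How far has N5 reached toward C4 at the top of the barrier, and how much of the hold of Au1 on C4 remains there? How does Au1 travel relative to the alkyne? What becomes of the link between C2 and C4? Does the axis through P3, Au1 and C2 survive?

The geometry of the three points comes first. C4-N5 is 2.22 Å at the top of the barrier and 1.55 Å in the final form. Au1-C4 comes to 2.84 Å at the top of the barrier, against 2.29 Å in the starting form and 3.08 Å in the final form. Au1-C2 passes from 2.28 Å through 2.11 Å at the top of the barrier to 2.07 Å, and the angle Au1-C2-C4 moves from 75° through 112° at the top of the barrier to 128°. In the starting form C2-C4 is 1.23 Å, at the top of the barrier 1.27 Å, in the final form 1.34 Å. The angle P3-Au1-C2 is 174° at the top of the barrier and 173° in the final form.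

The energies come next. OrbMol v2 aims to copy ωB97M-V/def2-TZVPD, and a small network trained at this level on like steps corrected its electronic energies. Zero-point energy is left out of the electronic energies. The measure is gas-phase electronic energy, from the starting minimum. The step passes through a saddle point 20.5 kcal/mol above the start. The path was traced from one initial conformer. Counted from the start, the final form is 9.5 kcal/mol higher, which leaves a return barrier of 11.0 kcal/mol.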